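I begin at the reactant end of the path. Two separate molecules, every bond as drawn. The reaction: `CC(=O)/[CH:4]=[N+:3](/C)[O-:6].O=C1OC[CH:2]=[CH:8]1>>CC(=O)[C@@H:4]1[N:3](C)[O:6][C@H:8]2C(=O)OC[C@@H:2]12`. As drawn, from left to right, this step is a 1,3-dipolar cycloaddition of a nitrone to an alkene.

I read the left partner. C4 carries an acetyl group and one hydrogen. C4 is double-bonded to N3. N3 carries a methyl group and O6. N3 bears the plus sign and O6 the minus sign. So C4, N3 and O6 make up the dipole.

Now the right partner. It is a five-membered ring that holds an ester group. Going round: the carbonyl carbon, the ring oxygen, a methylene carbon, C2, C8. C2 and C8 share the double bond. C8 is joined to the carbonyl carbon, and C2 to the methylene carbon.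

Next I match the ends against the drawn product. C4 binds C2. O6 binds C8. So two bonds form: C4-C2 and O6-C8. C4-N3 drops to a single bond. C2-C8 drops to a single bond. The plus and minus signs on N3 and O6 are gone in the drawn product. A new ring closes through C4, N3, O6, C8 and C2. The old ring and the new one share C2 and C8. The acetyl group stays on C4.

That is what the drawing gives me. Energies and distances have to come from the calculation, so I fix the terms now. Unless something else is named, an energy here is an electronic energy at B3LYP-D3(BJ)/def2-SVP in the gas phase and a barrier is counted from the complex of the two partners. Also, by bond order is meant the Wiberg bond order in the IAO basis, by charge the IAO charge.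

I look at the gaps C4-C2 and O6-C8. In the calculation, once 24% of the stretch of the path in which the bonds change lies behind, the electronic energy at B3LYP-D3(BJ)/def2-SVP in the gas phase has come to 15.3 kcal/mol above the complex of the two partners; C4-C2 measures 2.41 Å (bond order 0.14), O6-C8 measures 2.37 Å (0.11).

Where does the transition state lie? The transition state comes at 52% of the stretch of the path in which the bonds change.

How high is it? The calculation finds a barrier of 22.4 kcal/mol at B3LYP-D3(BJ)/def2-SVP in the gas phase, in electronic energy, above the complex of the two partners. Beside it stands a barrier of 23.4 kcal/mol at ωB97M-V/def2-TZVP//B3LYP-D3(BJ)/def2-SVP in the gas phase, in electronic energy, above the complex of the two partners.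

How far have the two forming bonds come there? Early or late is judged here by the bond orders: on average the two forming bonds have come 43% of their way at the transition state (early under 40%, late over 60%), which makes it central; the place on the way, in per cent of the stretch, is a second measure.

At the transition state the reacting atoms form a ring of five atoms. Its shape is endo, and s-trans at the carbonyl group on C4. Along the path the bonds change in one stage.

I go on along the path, with my eyes on C4-C2 and O6-C8. The computed path has it that once 99% of the stretch of the path in which the bonds change lies behind, the electronic energy at B3LYP-D3(BJ)/def2-SVP in the gas phase has come to 2.0 kcal/mol below the complex of the two partners; C4-C2 measures 1.58 Å (bond order 0.93), O6-C8 measures 1.54 Å (0.88). The path goes on beyond the point at 99% of that stretch: the energy there is still 6.5 kcal/mol above the minimum at the product end of the path. The step has a -8.5 kcal/mol reaction energy at B3LYP-D3(BJ)/def2-SVP in the gas phase, in electronic energy, between the minima at the two ends of the path. B3LYP-D3(BJ)/def2-SVP puts this step's reaction energy too high: on the same geometries ωB97M-V/def2-TZVP gives -17.8 kcal/mol.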